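In `c1c(Cl)cc2c(c1)c(ccn2)NCCN(C(c1c(O)ccc([c:4]1)OC[CH:5]=[CH2:2])=O)CC(NC(C)(C)C)=O>>CC(NC(=O)CN(CCNc1c2ccc(Cl)cc2ncc1)C(c1c(ccc2[c:4]1[CH2:2][CH:5]CO2)O)=O)(C)C` one bond has to be made, C2-C4, and none is drawn as breaking outright. C2-C5 drops to a single bond. The drawing shows an attack of an aryl radical on an allyl group that makes a six-membered ring.

C4 is the radical carbon of the benzene ring. It carries no hydrogen and stands between the ring carbon bearing the amide carbonyl and the ring carbon bearing the ether oxygen. C2 is the terminal methylene carbon of the allyl group. C5 is its inner carbon, bonded to the methylene group on that oxygen. In the product, C2 is bonded to C4, and the unpaired electron is drawn on C5, a member of the new ring.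

Two questions are open. How close are C2 and C4 at the transition state? How much has the double bond stretched there? The double bond C2-C5 has C2-C5 at 1.32 Å at the start of the path. The optimised saddle-point structure has a C2-C4 length of 2.33 Å in the transition state, beside C2-C5 of length 1.35 Å in the transition structure. The new ring has C2-C4 measuring 1.51 Å in the path's last minimum and a C2-C5 distance of 1.48 Å at the end of the path.

Now the energies. For these, the scale is gas-phase electronic energy, from the starting minimum. The neural network potential OrbMol v2 provided the coordinates and energies. How high is the climb to the saddle point? The calculation returns a barrier of 5.8 kcal/mol. And where does the step finish? For the closure of this ring, the calculation finds a -39.8 kcal/mol reaction energy, between the minima at either end. The path was traced from a single starting conformer. The potential approximates ωB97M-V/def2-TZVPD.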